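`[Pd+:1](<-[P:4](C(C)C)(C(C)C)C(C)C)([c:3]1c(CC(=O)NN)c2c(ccc(OC)c2)n1Cc1ccccc1)<-[OH:6][B-:5]1([c:2]2ccc(F)cc2)OCCO1`

I start with the aryl groups. The indole ring sits on Pd1 through C3, and the fluorophenyl ring sits on B5 through C2. Here is the step. `[Pd+:1](<-[P:4](C(C)C)(C(C)C)C(C)C)([c:3]1c(CC(=O)NN)c2c(ccc(OC)c2)n1Cc1ccccc1)<-[OH:6][B-:5]1([c:2]2ccc(F)cc2)OCCO1>>[Pd:1](<-[P:4](C(C)C)(C(C)C)C(C)C)([c:3]1n(Cc2ccccc2)c2c(c1CC(NN)=O)cc(OC)cc2)(<-[OH:6][B:5]1OCCO1)[c:2]1ccc(F)cc1`

What happens here is a transmetalation from boron to palladium. C2 leaves B5 for Pd1. The phosphine is triisopropylphosphine, bound through P4. I see O6 bonded to B5 and giving both its electrons to Pd1. Pd1 carries a positive charge and B5 a negative one. B5 also sits in the ring of the glycol ester. A hydrazide chain hangs from the indole beside C3, and a benzyl group sits on the indole nitrogen. The neural network potential OrbMol v2 produced the energies and coordinates.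

The forecaster began with a cationic, T-like palladium that held the electron-rich phosphine and the indolyl carbon, with O6 bridging to an anionic boron. It took C2 to sit against palladium already, opposite P4, and judged much of the pre-organisation paid for, which made the step a short slide within the ring of palladium, O6, B5 and C2. It reasoned that the electron-rich borate carbon, only slightly weakened by the para fluorine, would move readily to the electrophilic metal, with a modest barrier arising mainly from ring strain and from bending the aryl plane at C2. It counted charge neutralisation at palladium, the return of boron to a planar ester and a true palladium–aryl sigma bond in favour of the product. Against these it set C2 ending opposite the strongly donating phosphine and O6 becoming a weak donor from a neutral boron ester, and it settled on clearly downhill, though not hugely. It pictured the saddle point as fairly early and carbon-bridged, with C2 already near palladium after the short starting contact and the bond to boron well stretched.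

Now I turn to the calculated path. The potential approximates ωB97M-V/def2-TZVPD. I follow the atoms in turn. C2 already touches Pd1 at the start, though the drawing shows no bond between the two. At the start Pd1-C2 is 2.32 Å, at the saddle point 2.14 Å, at the end 2.03 Å. The guess for the forming bond at the transition state, 2.20 Å, ended up 0.06 Å too long. Now the bond to boron. C2-B5 goes from 1.64 Å at the start to 1.91 Å at the transition state. On the breaking bond at the saddle point the forecaster offered 1.87 Å, which is 0.04 Å too short. I stay at boron. B5-O6 is 1.57 Å at the start, 1.48 Å at the transition state and 1.39 Å at the end. The sum of the three oxygen-boron-oxygen angles at B5 reads 338° at the saddle, against 324° at the start and 360° at the end. Then I go round the metal. Pd1-P4 is 2.28 Å at the start, 2.33 Å at the saddle and 2.41 Å at the end. At the transition state the four atoms on Pd1 pair off, C2 across from P4 and O6 across from C3. The angle C3-Pd1-C2 reads 93° in the transition structure, against 106° at the start and 85° at the end. The angle P4-Pd1-C2 goes from 175° in the transition state to 175° at the end. No further arrangement of the groups round palladium was computed.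

Energies come last. Gas-phase electronic energy is meant, measured from the starting form. The step has a barrier of 6.1 kcal/mol. The barrier is that of one initial conformer. The forecast of 9.0 kcal/mol for the barrier ended up 2.9 kcal/mol too high. The end lies 8.0 kcal/mol below the start. On end minus start the forecaster said -14.0 kcal/mol, which is 6.0 kcal/mol too low. The same saddle point gives a barrier of 14.1 kcal/mol for the way back.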